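Question: how does `[H]/[N:5]=[CH:6]/[NH:1][CH:7]=[O:9]` lose carbon monoxide in a single step, how high is the barrier, and what does the transition state look like?

On seeing the structures, the forecaster thought of a fragmentation in which a hydrogen is handed over within the molecule. As drawn, the formyl group sits on N1. Its hydrogen H7 goes to the imine nitrogen N5: C7-H7 breaks and N5-H7 forms. N1-C7 breaks as well, and C7 departs with O9 as `[C-]#[O+]`, leaving `[NH-][CH+]N`. The labelled reaction is `[H]/[N:5]=[CH:6]/[NH:1][CH:7]=[O:9]>>[O+:9]#[C-:7].[NH2:5][CH+:6][NH-:1]`. Five of the named atoms, H7, C7, N1, C6 and N5, make up the ring at the transition state, while O9 stands outside it.

The forecaster reasoned that a ring of this size would place the hydrogen poorly for its move to N5. It thought that the bond from a carbonyl carbon to its hydrogen should be hard to break. It also thought that the imine nitrogen would be a poor acceptor, which is probably mistaken, as that nitrogen is the most basic site in the molecule. The forecaster judged the nitrogen fragment, drawn with separated charges, to be a costly product. From this it expected a strongly uphill reaction and a high barrier. The forecaster argued that the internal relay of the hydrogen should take something off that barrier, and that the ring and the supposedly poor acceptor should put something back on. A reaction so costly should, in the forecaster's view, have a late transition state. There the hydrogen was expected to have largely left C7 and to stand close to N5.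

Now the optimised saddle point, beginning with the hydrogen in flight. On the acceptor side the structure has N5-H7 measuring 1.24 Å at the transition state. The forecast of 1.30 Å for N5-H7 was 0.06 Å too long, which counts as a hit. On the side that gives the hydrogen up, the calculation finds C7-H7 measuring 1.50 Å, against C7-H7 measuring 1.11 Å at the reactant end of the path. As to this distance, the blind forecast of 1.40 Å for C7-H7 at the transition state was 0.10 Å too short, which counts as a hit. The bond to the departing carbon monoxide appears as N1-C7 measuring 1.67 Å, set against N1-C7 measuring 1.39 Å at the reactant end of the path. The motion across the saddle point has a single imaginary frequency of 1378i cm-1.

The next question is how far the bonds have come. For what follows, by bond order is meant the Wiberg bond order in the IAO basis, by charge the IAO charge, at B3LYP-D3(BJ)/def2-SVP. In these terms N5-H7 stands at 55% of its change in bond order at the transition state, and C7-H7 stands at 55% of its change in bond order. For the third bond, N1-C7 stands at 37% of its change in bond order. Over the whole set, the three forming and breaking bonds have made 49% of their change in bond order on average. On the place of the saddle point along the path, the blind forecast that the transition state would be late does not hold: the transition state is central.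

The energy remains. A word on convention: what follows is electronic energy at ωB97M-V/def2-TZVP on geometries from B3LYP-D3(BJ)/def2-SVP in the gas phase wherever nothing else is named, with each barrier counted from the minimum at the reactant end of the path. The two ends of the path are separated by a 6.9 kcal/mol reaction energy in electronic energy between the minima at the two ends of the path at ωB97M-V/def2-TZVP//B3LYP-D3(BJ)/def2-SVP in the gas phase. The climb to the saddle point comes out as a barrier of 44.6 kcal/mol in electronic energy above the minimum at the reactant end of the path at ωB97M-V/def2-TZVP//B3LYP-D3(BJ)/def2-SVP in the gas phase. The blind forecast of 60.0 kcal/mol for the barrier in electronic energy above the minimum at the reactant end of the path at ωB97M-V/def2-TZVP//B3LYP-D3(BJ)/def2-SVP in the gas phase was 15.4 kcal/mol too high.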